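Let me start with what is drawn: `Clc1ccc(/[CH:8]=[S+:5]/[O-:9])cc1.[CH:1]#[CH:7]>>Clc1ccc([C@@H:8]2[S:5][O:9][CH:7]=[CH:1]2)cc1`.

C8 carries one hydrogen and a benzene ring with a chlorine para to C8. C8 is double-bonded to S5. S5 has a formal plus charge and holds O9, which has a formal minus charge. On the other side, C1 and C7 are joined by a triple bond, and each bears one hydrogen and nothing else. In the product C8 is bonded to C1, and O9 is bonded to C7. So two bonds form: C8-C1 and O9-C7. C8-S5 drops to a single bond. C1-C7 ends as a double bond. The product as drawn has a ring of five atoms, and the chlorinated benzene ring stays on C8.

As drawn, from left to right, this step is a 1,3-dipolar cycloaddition of a sulfine (a thiocarbonyl oxide) to an alkyne.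

That settles the bonds. Now the energy. The saddle point and the minima on both sides were optimised at B3LYP-D3(BJ)/def2-SVP. Every other level here is a single point on those geometries. How much does the barrier of this step shift when I change the level? How high is it at each level? And what reaction energy goes with each?

I fix my convention now. What follows is electronic energy at B3LYP-D3(BJ)/def2-SVP in the gas phase wherever nothing else is named, with each barrier counted from the separated molecules.

I start with the first shift. Going from B3LYP-D3(BJ)/def2-SVP to M06-2X/def2-TZVP//B3LYP-D3(BJ)/def2-SVP, in electronic energy in the gas phase, raises the barrier, counted from the separated molecules, by 9.4 kcal/mol.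

Then I turn to the second shift. Going from B3LYP-D3(BJ)/def2-SVP to ωB97X-D/6-311+G(d,p)//B3LYP-D3(BJ)/def2-SVP, in electronic energy in the gas phase, raises the barrier, counted from the separated molecules, by 6.2 kcal/mol.

Those are the shifts. Now I write down the barriers themselves, with the geometry's own level at the head and the others in the same order. Keeping the structures of the saddle point and of the minima on both sides as B3LYP-D3(BJ)/def2-SVP gave them, the barrier in electronic energy above the separated molecules in the gas phase is 10.3 kcal/mol at B3LYP-D3(BJ)/def2-SVP, 19.7 kcal/mol at M06-2X/def2-TZVP and 16.5 kcal/mol at ωB97X-D/6-311+G(d,p).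

One question remains: the two ends of the step, the separated reactants and the product. The calculation gives a reaction energy in electronic energy between the separate, relaxed molecules of the two sides at B3LYP-D3(BJ)/def2-SVP in the gas phase that comes to -63.2 kcal/mol. Next I note a reaction energy in electronic energy between the separate, relaxed molecules of the two sides at M06-2X/def2-TZVP//B3LYP-D3(BJ)/def2-SVP in the gas phase that comes to -52.5 kcal/mol. Then comes a reaction energy in electronic energy between the separate, relaxed molecules of the two sides at ωB97X-D/6-311+G(d,p)//B3LYP-D3(BJ)/def2-SVP in the gas phase that comes to -60.7 kcal/mol.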